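The bonds to be made and broken are read from the reaction as drawn: `C/[N:1]=[N+:5](\C)[N-:8]C(=O)C(F)(F)F.FC(F)[C:7]#[CH:3]>>C[N:1]1[N:5](C)[N:8](C(=O)C(F)(F)F)[CH:3]=[C:7]1C(F)F`. N1-C7 and N8-C3 form, and no bond breaks as drawn. N1-N5 drops to a single bond, while C7-C3, drawn as a triple bond, drops to a double bond. C3 carries a hydrogen, C7 the difluoromethyl group, N8 the trifluoroacetyl group, and N1 and N5 a methyl group each. The product contains a five-membered ring of N1, N5, N8, C3 and C7. The step drawn here, read from left to right, is a 1,3-dipolar cycloaddition of an azimine to an alkyne.

The saddle point, where the reacting atoms form a ring of five atoms, and the minima on both sides were optimised at B3LYP-D3(BJ)/def2-SVP. Every other level is a single point on those geometries. What barrier belongs to this saddle point at each level, and how far do the numbers differ from level to level? Barriers are counted from the separated molecules; unless something else is named they are given in electronic energy, in the gas phase, at B3LYP-D3(BJ)/def2-SVP. The level of the optimisation itself gives a 2.7 kcal/mol barrier in electronic energy above the separated molecules at B3LYP-D3(BJ)/def2-SVP in the gas phase. The first single point comes to a 10.7 kcal/mol barrier in electronic energy above the separated molecules at M06-2X/def2-TZVP//B3LYP-D3(BJ)/def2-SVP in the gas phase. The second returns a 7.7 kcal/mol barrier in electronic energy above the separated molecules at PBE0-D3(BJ)/def2-TZVP//B3LYP-D3(BJ)/def2-SVP in the gas phase. Two further single points share one density functional and differ in basis set. The first of this pair yields a 9.3 kcal/mol barrier in electronic energy above the separated molecules at ωB97X-D/6-311+G(d,p)//B3LYP-D3(BJ)/def2-SVP in the gas phase, and the second yields an 11.9 kcal/mol barrier in electronic energy above the separated molecules at ωB97X-D/def2-TZVP//B3LYP-D3(BJ)/def2-SVP in the gas phase.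

Now the reaction energies. The level of the optimisation gives a reaction energy in electronic energy between the separate, relaxed molecules of the two sides at B3LYP-D3(BJ)/def2-SVP in the gas phase that comes to -68.1 kcal/mol. The single points, in the order used for the barriers, begin with a reaction energy in electronic energy between the separate, relaxed molecules of the two sides at M06-2X/def2-TZVP//B3LYP-D3(BJ)/def2-SVP in the gas phase that comes to -62.1 kcal/mol. Next comes a reaction energy in electronic energy between the separate, relaxed molecules of the two sides at PBE0-D3(BJ)/def2-TZVP//B3LYP-D3(BJ)/def2-SVP in the gas phase that comes to -66.2 kcal/mol. The pair that shares a density functional gives a reaction energy in electronic energy between the separate, relaxed molecules of the two sides at ωB97X-D/6-311+G(d,p)//B3LYP-D3(BJ)/def2-SVP in the gas phase that comes to -64.6 kcal/mol, and then a reaction energy in electronic energy between the separate, relaxed molecules of the two sides at ωB97X-D/def2-TZVP//B3LYP-D3(BJ)/def2-SVP in the gas phase that comes to -63.0 kcal/mol.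

What remains is the size of each difference in the barrier. Taking the levels in the same order, set against B3LYP-D3(BJ)/def2-SVP, M06-2X/def2-TZVP//B3LYP-D3(BJ)/def2-SVP raises the barrier, counted from the separated molecules, by 8.0 kcal/mol, both in electronic energy in the gas phase. For the second single point, set against B3LYP-D3(BJ)/def2-SVP, PBE0-D3(BJ)/def2-TZVP//B3LYP-D3(BJ)/def2-SVP raises the barrier, counted from the separated molecules, by 5.0 kcal/mol, both in electronic energy in the gas phase. Within the pair, set against B3LYP-D3(BJ)/def2-SVP, ωB97X-D/6-311+G(d,p)//B3LYP-D3(BJ)/def2-SVP raises the barrier, counted from the separated molecules, by 6.6 kcal/mol, both in electronic energy in the gas phase. For the final single point, set against B3LYP-D3(BJ)/def2-SVP, ωB97X-D/def2-TZVP//B3LYP-D3(BJ)/def2-SVP raises the barrier, counted from the separated molecules, by 9.2 kcal/mol, both in electronic energy in the gas phase.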